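What can be read off before anything is computed? One partner is `Cl[C:1]#[N+:4][N-:2]c1ccccc1`: a chlorine sits on C1, a phenyl group sits on N2, and N4 stands between them. The other partner is `CC(=O)N[CH:3]=[CH2:8]`: an acetamido group sits on C3 through its nitrogen, and C8 is a bare methylene end. Each partner offers two reacting ends, and the drawing alone leaves open which end meets which.

The fork has two branches. The path named substituted carbon at nitrogen is drawn as `Cl[C:1]#[N+:4][N-:2]c1ccccc1.CC(=O)N[CH:3]=[CH2:8]>>CC(=O)N[C@@H:3]1[N:2](c2ccccc2)[N:4]=[C:1](Cl)[CH2:8]1`: C1-C8 and N2-C3 are the new bonds. The path named substituted carbon at carbon is drawn as `Cl[C:1]#[N+:4][N-:2]c1ccccc1.CC(=O)N[CH:3]=[CH2:8]>>CC(=O)N[C@@H:3]1[C:1](Cl)=[N:4][N:2](c2ccccc2)[CH2:8]1`: C1-C3 and N2-C8 are the new bonds. Each product holds a ring of five atoms. What differs is the neighbour of C3, the carbon that bears the acetamido group: N2 in one product, C1 in the other.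

What could be guessed from the structures alone? The forecaster reasoned that the amide nitrogen would feed its lone pair into the double bond. It expected the larger lobe of the filled orbital to lie on C8. It judged that the chlorine and the phenyl group would make the other partner comparatively electron poor. It thought that the empty orbital of that partner would be concentrated on C1. The forecaster argued that the best overlap would pair the large lobes, C1 with C8 and N2 with C3. The forecaster expected that the substituted carbon at nitrogen path would have the lower barrier. It guessed a definite size for the gap between the two barriers.

The convention comes in here: unless the sentence names something else, read every energy as electronic energy at ωB97M-V/def2-TZVP on geometries from B3LYP-D3(BJ)/def2-SVP in the gas phase and every barrier as measured from the separated molecules. As to the order of the two paths, the blind forecast that the substituted carbon at nitrogen path would have the lower barrier holds: the barrier in electronic energy above the separated molecules at ωB97M-V/def2-TZVP//B3LYP-D3(BJ)/def2-SVP in the gas phase on the substituted carbon at nitrogen path, 0.9 kcal/mol, is lower than that on the substituted carbon at carbon path, 5.0 kcal/mol. The blind forecast of 4.0 kcal/mol for the gap by which the substituted carbon at nitrogen path would lie below the other, both barriers taken in electronic energy above the separated molecules at ωB97M-V/def2-TZVP//B3LYP-D3(BJ)/def2-SVP in the gas phase, came out 0.1 kcal/mol too small, which counts as a hit.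

Those heights still leave a question open: what do the two saddle points look like? A sceptic wants three things next: the distances at each saddle point, how much bond stands at those distances, and where on the path each saddle point lies. The optimised structure on one branch has 2.36 Å for C1-C8 and 2.63 Å for N2-C3 at the transition state of the substituted carbon at nitrogen path. On the other branch it has 2.34 Å for C1-C3 and 2.41 Å for N2-C8 at the transition state of the substituted carbon at carbon path.

How much of each new bond is present at such distances? That calls for a bond order; by bond order is meant the Wiberg bond order in the IAO basis, at B3LYP-D3(BJ)/def2-SVP. C1-C8 has covered 21% of the way to its product bond order at the transition state of the substituted carbon at nitrogen path, and N2-C3 has covered 12% of the way to its product bond order. Turning to the other branch, C1-C3 has covered 23% of the way to its product bond order at the transition state of the substituted carbon at carbon path, and N2-C8 has covered 21% of the way to its product bond order. Does either of those two bonds stand out from its partner? At the transition state of the substituted carbon at carbon path, C1-C3 and N2-C8 are about equally far along. And where do the saddle points lie on the way from the separated molecules to the rings? The transition state is early in both paths.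

Two questions remain once the saddle points are described: how the paths compare as a whole, and what waits at the far end, in the products. In the calculation, the substituted carbon at nitrogen path is favoured over the substituted carbon at carbon path, of the paths computed, and the barrier in electronic energy above the separated molecules at ωB97M-V/def2-TZVP//B3LYP-D3(BJ)/def2-SVP in the gas phase of the substituted carbon at carbon path lies 4.1 kcal/mol above that of the substituted carbon at nitrogen path. What of the products once the rings have closed? The reaction energy in electronic energy between the separate, relaxed molecules of the two sides at ωB97M-V/def2-TZVP//B3LYP-D3(BJ)/def2-SVP in the gas phase on the substituted carbon at carbon path, -71.9 kcal/mol, is higher than that on the substituted carbon at nitrogen path, -77.1 kcal/mol.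

One more check is open to a doubter: how do the two barriers look when the energies come from the method that gave the geometries? The barrier in electronic energy above the separated molecules at B3LYP-D3(BJ)/def2-SVP in the gas phase on the substituted carbon at carbon path, 1.2 kcal/mol, is higher than that on the substituted carbon at nitrogen path, -4.3 kcal/mol.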